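On the board we have a five-membered ring with one nitrogen: two neighbouring carbonyl groups, then a ring double bond that carries a methyl group at one end and an amino group at the other.

`C[C:4]1=[C:8](N)N[C:6](=O)[C:1]1=[O:2]>>C[C:4](=[C:1]=[O:2])[C@@:8]1(N)N[C:6]1=O`

On the product side we see a three-membered lactam ring with a methylketene group hanging from it. Going by the drawing, C6-C8 forms and C6-C1 breaks.

In e, and in the order reactant end of the path, transition state, product end, the labelled atoms bear these IAO charges, at B3LYP-D3(BJ)/def2-SVP: C6 0.39, 0.28, 0.41; C1 0.28, 0.39, 0.42; C4 -0.19, -0.22, -0.22; C8 0.26, 0.24, 0.18; O2 -0.41, -0.29, -0.26.

C6 is the lactam carbonyl carbon, bonded to the ring nitrogen on both sides of the arrow, and at the transition state C6 is more negative than at the reactant end of the path, by 0.11 e, and than at the product end, by 0.13 e. C1 and O2 make up the ketone carbonyl group beside it, which is drawn as the ketene end in the product; the two largest shifts toward positive charge among the labelled atoms on the way to the transition state are O2's and C1's: 0.12 e and 0.11 e.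

Once more in the order reactant end of the path, transition state, product end, the bonds that change have these Wiberg orders (IAO basis, at B3LYP-D3(BJ)/def2-SVP): C6-C8 0.01, 0.39, 0.87; C6-C1 0.86, 0.14, 0.00; C1-C4 1.15, 1.54, 1.66; C1-O2 1.75, 1.99, 2.06; C8-C4 1.45, 1.07, 0.97.

Both of the bonds that form or break end at C6, one to the ketone carbon and one to the carbon that bears the amino group, and among the bonds that form or break the one furthest along at the transition state is C6-C1, which breaks, at 84% of its change in bond order; the one least far along is C6-C8, which forms, at 45%.

The synchronicity at the transition state is 0.69: it is counted only over the bonds that form or break (C6-C8 and C6-C1), not over those that only change their order, and 1 would mean that all of them have gone through the same share of their change in bond order.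

The Wiberg orders of an atom's own changing bonds, summed at the reactant end of the path, then at the transition state, then at the product end: C6 (C6-C8 and C6-C1): 0.87, 0.53, 0.87, with its lowest value at the transition state; C1 (C6-C1, C1-C4 and C1-O2): 3.76, 3.67, 3.72, with less than 0.10 between the three.

Of every 100 labelled atoms, in the steps computed for this set as this one was, that have two or more changing bonds and are more negative at the transition state than at either end of the path, the sum of these bonds' orders is lowest at the transition state, by 0.10 or more against both ends, in 95, neither lowest nor highest by that much in 5, and highest in 0; C6 is one of the 95 with the lowest sum at the transition state.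

For the passage of the lactam carbonyl carbon C6 from one neighbour to the other, the calculation gives a barrier in electronic energy above the minimum at the reactant end of the path at ωB97M-V/def2-TZVP//B3LYP-D3(BJ)/def2-SVP in the gas phase that comes to 83.4 kcal/mol.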